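Start with the bonds, and follow the labels in `[H]/N=[C:1](\[N:5]=[CH:7]/O)[CH:8](N)[NH2:2]>>[H]/[N:2]=[CH:8]/N.N=[C:1]=[N:5][CH2:7]O`. Two bonds break and one forms. C7-H2 forms, N2-H2 breaks, and C8-C1 breaks, so the single molecule `[H]/N=[C:1](\[N:5]=[CH:7]/O)[CH:8](N)[NH2:2]` falls apart into `[H]/[N:2]=[CH:8]/N` and `N=[C:1]=[N:5][CH2:7]O`. What happens to the bonds in between? Read the drawings. C8-N2 rises to a double bond, C1-N5 rises to a double bond, and C7-N5 drops to a single bond. Now trace the atoms round: H2, N2, C8, C1, N5, C7 and back to H2. At the saddle point these reacting atoms form a ring of six atoms, and the hydrogen H2 travels across it from nitrogen to carbon while the carbon chain is severed at the other side.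

You now want a height for this saddle point, and here you have to be careful about what the number refers to. The saddle point and the minima on both sides of it were optimised at B3LYP-D3(BJ)/def2-SVP. Every other level named below is a single point on those same geometries. As for the convention, unless something else is named, an energy here is an electronic energy at B3LYP-D3(BJ)/def2-SVP in the gas phase, and a barrier is counted from the minimum at the reactant end of the path.

So here are the open questions. How much does the barrier move when you leave the dispersion term out? How much does it move when you go to each of the two remaining levels? And how high does it then stand?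

Take the shifts in that order. According to the calculation, going from B3LYP-D3(BJ)/def2-SVP to B3LYP/def2-SVP//B3LYP-D3(BJ)/def2-SVP, in electronic energy in the gas phase, moves the barrier, counted from the minimum at the reactant end of the path, by 0.6 kcal/mol, which counts as about the same. What about the next level? There the calculation finds that going from B3LYP-D3(BJ)/def2-SVP to M06-2X/def2-TZVP//B3LYP-D3(BJ)/def2-SVP, in electronic energy in the gas phase, raises the barrier, counted from the minimum at the reactant end of the path, by 8.5 kcal/mol. And for the last of them, going from B3LYP-D3(BJ)/def2-SVP to ωB97M-V/def2-TZVP//B3LYP-D3(BJ)/def2-SVP, in electronic energy in the gas phase, raises the barrier, counted from the minimum at the reactant end of the path, by 11.7 kcal/mol.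

With the shifts in hand, you can look at the heights themselves, level by level in the same order: the calculation finds that the barrier in electronic energy above the minimum at the reactant end of the path in the gas phase, always with the saddle point and the minima on both sides as optimised at B3LYP-D3(BJ)/def2-SVP, comes to 43.2 kcal/mol at B3LYP-D3(BJ)/def2-SVP, 43.8 kcal/mol at B3LYP/def2-SVP, 51.7 kcal/mol at M06-2X/def2-TZVP and 54.9 kcal/mol at ωB97M-V/def2-TZVP.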